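The step is drawn as `CO[C:5](=[CH2:8])[N-:9][N+:2]#[C:6]C1CCC1>>CO[C:5]1=[N:9][N:2]=[C:6](C2CCC2)[CH2:8]1`. C6, at one end of the open chain, carries a cyclobutyl group and is triple-bonded to N2, which bears a formal positive charge. The neighbouring N9 bears a formal negative charge and is attached to C5. C5 carries a methoxy group and is double-bonded to the methylene carbon C8. The step drawn here, read from left to right, is a 1,5-electrocyclisation of an N-vinyl nitrile imine. One bond forms, C6-C8, and none breaks. The product `CO[C:5]1=[N:9][N:2]=[C:6](C2CCC2)[CH2:8]1` holds a five-membered ring. In the drawing, C5-C8 drops to a single bond and N9-C5 rises to a double bond, while C6-N2 is drawn triple on the left and double on the right, and N9-N2 is drawn single on both sides. How far has the new bond come at the transition state, what has happened along the chain by then, and does charge move between the two carbon ends?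

In what comes next, by bond order is meant the Wiberg bond order in the IAO basis, by charge the IAO charge, at B3LYP-D3(BJ)/def2-SVP. The optimised saddle point has a C6-C8 distance of 2.48 Å at the transition state, against a C6-C8 distance of 1.51 Å at the product end of the path. Its bond orders give C6-C8 with a bond order of 0.29 at the transition state. C6-C8 has made 24% of its change in bond order. Around C5, the structure shows N9-C5 with a bond order of 1.26 and C5-C8 with a bond order of 1.48. Around N2, it shows C6-N2 with a bond order of 2.07 and N9-N2 with a bond order of 1.32. At the methylene end of the new bond, the calculation has C8 with a charge of -0.45 e at the reactant end of the path and C8 with a charge of -0.44 e at the transition state. The other end of the new bond carries C6 with a charge of 0.01 e at the reactant end of the path and C6 with a charge of 0.07 e at the transition state. Placed on the path, the transition state is early, and the path has a single stage.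

How high is the climb to this point? For the energies, unless the sentence names something else, read every energy as electronic energy at ωB97X-D/def2-SVP on geometries from B3LYP-D3(BJ)/def2-SVP in the gas phase and every barrier as measured from the minimum at the reactant end of the path. The calculation gives a barrier of 14.1 kcal/mol in electronic energy above the minimum at the reactant end of the path at ωB97X-D/def2-SVP//B3LYP-D3(BJ)/def2-SVP in the gas phase. Where does the step end once the ring has closed? The closure of the ring comes with a -52.3 kcal/mol reaction energy in electronic energy between the minima at the two ends of the path at ωB97X-D/def2-SVP//B3LYP-D3(BJ)/def2-SVP in the gas phase.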